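`[H]/N=[CH:8]\[N+:7](=[CH2:5])[CH2-:9]`

Look at the groups around N7 in this step: `[H]/N=[CH:8]\[N+:7](=[CH2:5])[CH2-:9]>>[H]/N=[CH:8]\[CH2:9][N:7]=[CH2:5]`. The class of this step gathers steps that start from one molecule, drawn from a public data set and recomputed alike, in each of which, as here, a carbon-carbon bond forms and a carbon-nitrogen bond breaks. The class takes in which changing bonds share an atom and leaves out all else in a structure; in size the members go up to 10 non-hydrogen atoms.

What hangs on N7? Three carbons, and the formal positive charge. C5 is a methylene end, tied to N7 by a double bond. C9 is a second methylene end, singly bonded to N7, and it holds the formal negative charge. C8 bears one hydrogen and a double bond to an unlabelled nitrogen, which has a hydrogen of its own, and that imine group reaches N7 through C8 alone. The reactant is an open chain, neutral overall, with no ring in it.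

Which bonds change? C9-C8 forms, and C8-N7 breaks. That carries C8, with its hydrogen and its double bond to nitrogen, from N7 over to C9. At the saddle point, C8, N7 and C9 make up a three-membered ring, and C5 lies outside it. And what is new in the product, `[H]/N=[CH:8]\[CH2:9][N:7]=[CH2:5]`? C8 now bears C9 in place of N7, and neither N7 nor C9 bears a formal charge.

Counted from the minimum at the reactant end of the path: electronic energies, gas phase, geometries from B3LYP-D3(BJ)/def2-SVP throughout. 30.7 kcal/mol at B3LYP-D3(BJ)/def2-SVP, 30.5 kcal/mol at ωB97M-V/def2-TZVP: this step's barrier moves by -0.2 kcal/mol between the two. Over 155 steps of the class, computed alike, that change has a median of +0.3 kcal/mol; its middle eight tenths run from -5.1 kcal/mol to +6.3 kcal/mol: this step lies inside that span. From B3LYP-D3(BJ)/def2-SVP to ωB97M-V/def2-TZVP the class hardly moves in the median, by +0.3 kcal/mol; a next step of this class computed alike is best given the allowance: 6.0 kcal/mol around its barrier at B3LYP-D3(BJ)/def2-SVP with the median added, which held for eight of ten or more of the counted steps. This step itself: 30.7 kcal/mol at B3LYP-D3(BJ)/def2-SVP against 30.5 kcal/mol at ωB97M-V/def2-TZVP, 0.2 kcal/mol apart; with the median added 31.0 kcal/mol, 0.5 kcal/mol apart: within the allowance; here the barrier at B3LYP-D3(BJ)/def2-SVP taken as it is lies nearer than the sum. This step belongs to the 155 steps counted.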